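Study notes, one step worth keeping: `[H]/N=[C:6](/[C:7](N)=O)[C:3](CC)=[CH2:8]>>CC[C:3]([CH2:8][C:7](N)=O)=[C:6]=N`.

The forecaster thought of a shift of the carboxamide carbon C7 from one end of a three-carbon frame to the other. Reading the drawing first: C7 carries the amide group and sits on C6 in the reactant. C6 also bears the imine nitrogen. C3 links C6 to the methylene end C8 and carries the ethyl group, which stays on C3 on both sides. In the product C7 sits on C8, and C6 is the middle carbon of a cumulated chain, doubly bonded to C3 and to the nitrogen. So C7-C8 forms and C7-C6 breaks, while C3-C8 drops to a single bond and C6-C3 rises to a double bond.

The forecaster pictured a tight cyclic arrangement with C7 partly bonded to C6 and C8 at once. It reasoned that the tight geometry and poor orbital overlap would push the barrier up. It also expected the product to lie above the reactant, and it argued that the transition state would have to pay for weak bridging bonds and lost conjugation. For the lengths, the forecaster argued that C7 was fairly flat and that its carbonyl could take up electron density. The forecaster concluded that both partial bonds could be long at the transition state. It expected the breaking C7-C6 to be somewhat shorter than the forming C7-C8. The forecaster reasoned that the two partial bonds were of similar type, so the transition state should be roughly symmetric. It concluded that the transition state should be central.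

Three questions to carry forward: how high is the top, how long are the two partial bonds there, and how far has each bond come?

What follows is electronic energy at ωB97M-V/def2-TZVP on geometries from B3LYP-D3(BJ)/def2-SVP in the gas phase wherever nothing else is named, with each barrier counted from the minimum at the reactant end of the path. The step as a whole carries a reaction energy in electronic energy between the minima at the two ends of the path at ωB97M-V/def2-TZVP//B3LYP-D3(BJ)/def2-SVP in the gas phase that comes to 7.4 kcal/mol. How high is the top, then? On the geometries optimised at B3LYP-D3(BJ)/def2-SVP, the saddle point's and those of the minima on both sides, the barrier in electronic energy above the minimum at the reactant end of the path in the gas phase comes to 93.0 kcal/mol at B3LYP-D3(BJ)/def2-SVP, 92.2 kcal/mol at M06-2X/def2-TZVP and 94.0 kcal/mol at ωB97M-V/def2-TZVP. On the height of the climb, the blind forecast of 44.0 kcal/mol for the barrier in electronic energy above the minimum at the reactant end of the path at ωB97M-V/def2-TZVP//B3LYP-D3(BJ)/def2-SVP in the gas phase lies 50.0 kcal/mol under the calculated value.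

Next come the two bonds at the centre of the shift, starting with the new one. The path finishes with C7-C8 measuring 1.53 Å at the product end of the path. The optimised saddle point has C7-C8 measuring 2.06 Å at the transition state. The forecast of 2.25 Å for C7-C8 is 0.19 Å longer than the calculated value.

Now the bond that breaks. The path opens with C7-C6 measuring 1.53 Å at the reactant end of the path. The saddle point structure has C7-C6 measuring 2.00 Å at the transition state. As for this distance, the forecast of 2.05 Å for C7-C6 is 0.05 Å longer than the calculated value and counts as a hit.

The same two bonds appear in the motion across the barrier. The saddle point has a single imaginary frequency of 829i cm-1. C7-C8 makes up 53% of the stretching of the two forming and breaking bonds in the imaginary mode, and C7-C6 makes up 47% of the stretching of the two forming and breaking bonds in the imaginary mode.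

How far has each bond come at the top? By bond order is meant the Wiberg bond order in the IAO basis, by charge the IAO charge, at B3LYP-D3(BJ)/def2-SVP. The saddle point has a C7-C8 bond order of 0.41 at the transition state and a C7-C6 bond order of 0.36. Along the carbon frame it has a C6-C3 bond order of 1.23 and a C3-C8 bond order of 1.23.

What do the charges do at the two carbons that trade the amide carbon? The methylene end shows -0.30 e on C8 at the reactant end of the path, then -0.38 e on C8 at the transition state. The other end shows 0.13 e on C6 at the reactant end of the path, then 0.12 e on C6 at the transition state.

Progress in numbers: C7-C8 has made 42% of its change in bond order, and C7-C6 has made 62% of its change in bond order. On average the two forming and breaking bonds stand at 52% of their change in bond order, with a synchronicity of 0.81 at the transition state. At the transition state, C7-C6 is further along than C7-C8, and along the path the bonds change in one stage. The blind forecast that the transition state would be central holds: this is a central transition state.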